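Which bonds between the labelled atoms have to be made and broken in the step `c1ccc([N-:9][N+:8]#[CH:2])cc1.CCOC(=O)[C:1]#[CH:7]>>CCOC(=O)[c:1]1[n:9](-c2ccccc2)[n:8][cH:2][cH:7]1`, and what stands on each side of it?

The step drawn here, read from left to right, is a 1,3-dipolar cycloaddition of a nitrile imine to an alkyne.

C2-C7 and N9-C1 are the two bonds to be made, and neither is present on the left. C2-C7 joins the carbon of the nitrile imine to the alkyne carbon that bears a hydrogen. N9-C1 joins the nitrogen that bears the phenyl ring to the alkyne carbon that bears the ester group. No pair of bonded atoms comes apart in this drawing; what is lost is one bond out of each of two triple bonds. C2-N8 is a triple bond on the left and a double bond in the product drawn with localised bonds, and C7-C1 likewise goes from triple to double.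

On the left stand two molecules. The nitrile imine has C2 as its end atom, carrying one hydrogen; N8 in the middle has a formal positive charge, and N9 has a formal negative charge. The alkyne is ethyl propiolate, an ethyl ester in which C1 is bonded to the carbonyl carbon and C7 is the end atom.

On the right stands one neutral molecule, a pyrazole. Its five-membered ring runs N9, N8, C2, C7, C1, with the two nitrogens as neighbours. C2 and C7 are the ring atoms with hydrogens, N8 has no substituent, and the phenyl ring and the ester group stand on adjacent ring atoms.

One set of geometries, optimised at B3LYP-D3(BJ)/def2-SVP, serves both levels; a reaction energy is the difference between the separate, relaxed molecules of the two sides; all energies are electronic energies in the gas phase.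

The reaction energy of this step is -104.7 kcal/mol at B3LYP/def2-SVP, -112.1 kcal/mol at B3LYP-D3(BJ)/def2-SVP: a shift of -7.4 kcal/mol.

In this class, with 384 steps counted, the median shift is -7.7 kcal/mol, with eight of ten between -9.7 kcal/mol and -5.3 kcal/mol; among those counted, this step lies inside that span.

As to a further step of the class, the class's rule gives that step's reaction energy at B3LYP-D3(BJ)/def2-SVP as the one at B3LYP/def2-SVP less 7.7 kcal/mol, usually to within 2.4 kcal/mol, as far as that span reaches from the median; the margin is on the shift between the two levels alone, not on how accurate either level is.

On this step: -104.7 kcal/mol less 7.7 kcal/mol gives -112.4 kcal/mol, against -112.1 kcal/mol at B3LYP-D3(BJ)/def2-SVP, a gap of 0.3 kcal/mol, inside the margin.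

How often such an estimate holds was counted on some computed cases of the class; for further cases it may hold less often.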